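`Fc1ccc([C:9]#[N+:1][O-:8])cc1.OC[C:7]#[CH:5]`

Which bonds have to be made and which broken here, at C9, C5, C7 and O8? You can read it from the reaction as drawn: `Fc1ccc([C:9]#[N+:1][O-:8])cc1.OC[C:7]#[CH:5]>>OC[c:7]1[o:8][n:1][c:9](-c2ccc(F)cc2)[cH:5]1`. The step drawn here, read from left to right, is a 1,3-dipolar cycloaddition of a nitrile oxide to an alkyne.

Two bonds form, C9-C5 and O8-C7, and no bond breaks. Which molecule brings which atoms? The nitrile oxide brings the chain C9, N1, O8: C9 carries a phenyl ring with fluorine para to it, N1 carries the positive formal charge and O8 the negative one. The alkyne brings C5 and C7: C5 is the terminal carbon, with its hydrogen, and C7 carries the hydroxymethyl group. What becomes of the two triple bonds? In the Kekulé drawing of the product, C9-N1 drops to a double bond, and C5-C7 drops to a double bond as well. You now have an isoxazole whose ring runs O8, N1, C9, C5, C7, and it carries no formal charges.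

Every barrier is taken from the separated molecules; barriers are told in electronic energy, at B3LYP-D3(BJ)/def2-SVP; nothing was optimised in a solvent model: the gas-phase geometries are kept, and the energy in such a model is computed on them as they are. This step's barrier is 6.0 kcal/mol in the gas phase and 9.2 kcal/mol in a conductor-like polarizable continuum model of acetonitrile: a change of +3.2 kcal/mol. Across the 285 steps counted in this class, this change of medium moves the barrier by +2.0 kcal/mol in the median; +1.1 kcal/mol to +2.9 kcal/mol covers eight of ten steps; this step is one of the counted; it lies above that span. Turning to a further step of this class, add 2.0 kcal/mol to its barrier in the gas phase to estimate the one in the conductor-like model of acetonitrile; the margin that goes with the estimate is 0.9 kcal/mol, the span's greatest distance from the median; the margin takes up the spread of the shift: how near a continuum model comes to a real solvent is another matter. Worked through for this step, 6.0 kcal/mol plus 2.0 kcal/mol equals 8.0 kcal/mol; computed in the conductor-like model of acetonitrile, the barrier is 9.2 kcal/mol, a distance of 1.2 kcal/mol, outside the margin; the barrier in the gas phase, left as it is, lies 3.2 kcal/mol from the value computed in the conductor-like model of acetonitrile.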